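In the reaction `[CH2:7]=[NH+:9][CH2-:4].CC(C)O[CH:1]=[CH2:2]>>CC(C)O[C@@H:1]1[CH2:4][NH:9][CH2:7][CH2:2]1`, the isopropoxy group sits on C1 of the alkene, its oxygen bonded directly to that carbon, while the neighbouring C2 is a bare methylene end. The other partner is a chain of three heavy atoms: C7, a methylene end, is double-bonded to N9, which bears one hydrogen and the formal positive charge, and N9 is single-bonded to C4, a methylene carbon with the formal negative charge. As drawn, C4 joins the oxygen-bearing C1 and C7 joins C2. Two bonds form, C7-C2 and C4-C1, so a ring of five atoms closes in the product, with the isopropoxy group still on C1 and the hydrogen still on N9. C7-N9 drops to a single bond, and C2-C1 drops to a single bond as well.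

As drawn, from left to right, this step is a 1,3-dipolar cycloaddition of an azomethine ylide to an alkene.

The saddle point of this step and the minima on both sides were optimised at B3LYP-D3(BJ)/def2-SVP in the gas phase. At the saddle point the reacting atoms form a ring of five atoms, and the transition state is exo. Two further levels, M06-2X/def2-TZVP and ωB97M-V/def2-TZVP, are single points on those geometries. How high is the barrier at the level of the optimisation? What does each single-point level give for this one saddle point, and for the energy between the two sides?

Unless something else is named, barriers are counted from the separated molecules and given in electronic energy, in the gas phase, at B3LYP-D3(BJ)/def2-SVP. For the climb to the saddle point, the calculation arrives at a barrier of 1.0 kcal/mol at B3LYP-D3(BJ)/def2-SVP in the gas phase, in electronic energy, above the separated molecules. The two partners also have a complex as a second starting point, and the path from there carries a barrier of 4.5 kcal/mol at B3LYP-D3(BJ)/def2-SVP in the gas phase, in electronic energy, above the complex of the two partners. Counted from the complex of the two partners the barrier in electronic energy at B3LYP-D3(BJ)/def2-SVP in the gas phase is 3.5 kcal/mol higher than counted from the separated molecules. One caution: in a basis of this size each partner borrows the other's basis functions once the two are close, which lowers the complex and the transition state by a few kcal/mol against the separated molecules (basis-set superposition). The two ends of the step are then separated by a reaction energy of -63.1 kcal/mol at B3LYP-D3(BJ)/def2-SVP in the gas phase, in electronic energy, between the separate, relaxed molecules of the two sides.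

What becomes of these numbers at the first single-point level, M06-2X/def2-TZVP? The saddle point there has a barrier of 3.1 kcal/mol at M06-2X/def2-TZVP//B3LYP-D3(BJ)/def2-SVP in the gas phase, in electronic energy, above the separated molecules. From B3LYP-D3(BJ)/def2-SVP to M06-2X/def2-TZVP//B3LYP-D3(BJ)/def2-SVP the barrier, counted from the separated molecules, rises by 2.1 kcal/mol; both barriers are in electronic energy in the gas phase. For the two ends of the step the result is a reaction energy of -67.0 kcal/mol at M06-2X/def2-TZVP//B3LYP-D3(BJ)/def2-SVP in the gas phase, in electronic energy, between the separate, relaxed molecules of the two sides.

And what becomes of them at the last single-point level? The saddle point now has a barrier of 3.0 kcal/mol at ωB97M-V/def2-TZVP//B3LYP-D3(BJ)/def2-SVP in the gas phase, in electronic energy, above the separated molecules. From B3LYP-D3(BJ)/def2-SVP to ωB97M-V/def2-TZVP//B3LYP-D3(BJ)/def2-SVP the barrier, counted from the separated molecules, rises by 2.0 kcal/mol; both barriers are in electronic energy in the gas phase. For the two ends of the step the result is a reaction energy of -70.6 kcal/mol at ωB97M-V/def2-TZVP//B3LYP-D3(BJ)/def2-SVP in the gas phase, in electronic energy, between the separate, relaxed molecules of the two sides.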